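Let us put the reactant on the board, `O=[CH:6]/[N:2]=[CH:1]/O`, and read off what sits where. C1 is an imine carbon: it carries a hydroxyl group and the hydrogen H1, and it is doubly bonded to N2. N2 in turn is singly bonded to C6, and C6 is a formyl carbon, with its carbonyl oxygen and one hydrogen of its own. On the product side we draw two molecules, `O[C:1]#[N:2]` and `O=[CH2:6]`.

What has to change between these drawings? C1-H1 breaks, C6-H1 forms and C6-N2 breaks. The carbon-nitrogen double bond of the reactant is drawn as a triple bond in the product. The reacting atoms C1, N2, C6 and H1 make a ring of four atoms at the saddle point.

Before we look at any number, here is what a forecaster expected who saw the structures alone. The forecaster reasoned that a hydrogen shift around four centres should be costly, with badly bent bonds at the corners of the ring. It reasoned that no cyclic array of six electrons would be there to help. The hydroxyl group on C1 was thought to make the departing hydrogen somewhat hydridic, and the formyl carbon was thought to be a good acceptor. The forecaster judged that the products would lie above the reactant in energy, so it expected a high barrier and a late transition state. From that lateness the forecaster inferred that the hydrogen should sit closer to C6 than to C1. It also expected the forming bond to be further along in bond order than the breaking one.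

Now the saddle point itself. Where is the hydrogen? The calculation gives C6-H1 at 1.41 Å and C1-H1 at 1.35 Å and C6-N2 at 2.03 Å at the transition state. The guess that the hydrogen would sit closer to C6 than to C1 did not hold. On the new bond to hydrogen: the forecast of 1.36 Å for C6-H1 came out 0.05 Å too short, which counts as a hit. On the old one: the forecast of 1.42 Å for C1-H1 came out 0.07 Å too long, which counts as a hit.

How far has each bond come? A word on terms: by bond order is meant the Wiberg bond order in the IAO basis, by charge the IAO charge, at B3LYP-D3(BJ)/def2-SVP on the data set's geometries. For the two bonds to hydrogen the calculation gives C6-H1 with a bond order of 0.39 at the transition state and C1-H1 with a bond order of 0.40. On these two bonds: the blind forecast that C6-H1 would be further along than C1-H1 at the transition state is one that the bond orders lean against: they put the breaking of C1-H1 ahead, though not by enough on every measure for a firm call. For the ring bond at nitrogen the calculation gives C6-N2 with a bond order of 0.36 at the transition state, and next to it C1-N2 with a bond order of 2.14. Set against the new bond at the same carbon, C6-N2 is further along than C6-H1 at the transition state. On the saddle point as a whole: the three forming and breaking bonds have made 56% of their change in bond order on average at the transition state, and the transition state is central.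

Is the hydrogen hydridic in the four-membered ring? The calculation puts 0.06 e on H1 at the transition state, between 0.27 e on C1 and 0.27 e on C6.

Only now do we ask about heights. Our convention: energies are given in electronic energy at B3LYP-D3/TZVP in the gas phase, unless something else is named, and a barrier is counted from the reactant as the data set optimised it on its own. The RGD1 data set gives the energies, at B3LYP-D3/TZVP; ours, on the set's geometries, are the bond orders and charges, at B3LYP-D3(BJ)/def2-SVP; the set assigned the saddle point to this reaction with a trained classifier, and it reports no path followed from it at a DFT level. For the fragmentation the calculation gives a barrier of 78.6 kcal/mol in electronic energy at B3LYP-D3/TZVP in the gas phase (above the reactant as the data set optimised it on its own). On that height: the blind forecast of 58.0 kcal/mol for the barrier in electronic energy at B3LYP-D3/TZVP in the gas phase (above the reactant as the data set optimised it on its own) came out 20.6 kcal/mol too low. For the two sides the calculation gives a 30.7 kcal/mol reaction energy in electronic energy at B3LYP-D3/TZVP in the gas phase (between the molecules of the two sides, each as the data set optimised it on its own). For the way back, from the two products to the reactant, it gives a 47.8 kcal/mol reverse barrier in electronic energy at B3LYP-D3/TZVP in the gas phase (above the separate products, each as the data set optimised it on its own).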